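Here is the molecule: `CO[CH2:3][C@@H:10]1[N:2]([CH2:7]C(=O)N2CC(C)(C)c3ccc(Cl)cc32)[CH2:1][C@@H:4]([CH3:9])[NH:8][CH2:6]1`. Start at the far end, at the chlorine on the benzene ring. That ring is fused to a saturated ring with a pair of methyl groups on one carbon, and the nitrogen of this fused unit forms an amide with a carbonyl group. Walk on past the carbonyl carbon to the methylene C7, and the bond C7-N2 brings you into the part that moves. Now follow that ring round: from N2 to C1, on to C4, then N8, C6 and C10, and back to N2. The step is a piperazine ring moving out of its chair. Look at what hangs on it. C10 carries C3, a methylene that ends in a methoxy group. C4 carries the methyl group C9. N8 holds H8 beside its ring bonds, and N2 carries the whole amide arm through C7. Both geometries and energies stem from OrbMol v2 (a neural network potential). The drawing fixes the stereocentres at C10 and C4, yet it leaves the folding of the ring open, and you have to ask about it. Which way does each group point? C3 on C10 is axial, H8 on N8 is axial, C9 on C4 is axial and C7 on N2 is equatorial in the starting chair Which chair is this, then? The path starts from this chair, which need not be the lower one Where does the ring go from here? From the chair the ring moves to a boat-like form What do the ring nitrogens do along the way? The sum of the three bond angles at N2 moves from about 340° through 350° at the top of the barrier to about 350°. In the chair the sum of the three bond angles at N8 is about 330°, at the top of the barrier 329°, in the boat-like form about 330°. And the energies? Counting starts at the first minimum, in gas-phase electronic energy. The step demands a barrier of 10.1 kcal/mol. The path started from one initial conformer. The second minimum sits 7.0 kcal/mol above the first. The potential approximates ωB97M-V/def2-TZVPD. That leaves 3.1 kcal/mol for the reverse step. The step ends before the opposite chair, which was not computed.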